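In which two orientations can `[N-:9]=[N+:4]=[O:2]` add across the triple bond of `C[C:7]#[C:1]c1ccccc1Cl`, and what sets the two paths apart at their transition states?

Both paths start from the same two molecules. The first is an open chain of three atoms: the terminal nitrogen N9, with a formal minus charge, is bonded to the central nitrogen N4, with a formal plus charge, and N4 is bonded to the oxygen O2. In the second molecule, the triple bond joins C7, which carries the methyl group, to C1, which carries the chlorophenyl ring. The chlorine stands on the ring carbon next to the one bonded to C1. On each path two bonds form, each joining one end of the chain to one carbon, and a five-membered ring closes from O2, N4, N9, C1 and C7. What differs is which end goes to which carbon.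

Path 2 is drawn as `[N-:9]=[N+:4]=[O:2].C[C:7]#[C:1]c1ccccc1Cl>>C[c:7]1[n:9][n:4][o:2][c:1]1-c1ccccc1Cl`. Here O2-C1 forms and N9-C7 forms, and the product is `Cc1nnoc1-c1ccccc1Cl`, with the chlorophenyl ring on the carbon bonded to oxygen and the methyl group on the carbon bonded to nitrogen. Path 1 is drawn as `[N-:9]=[N+:4]=[O:2].C[C:7]#[C:1]c1ccccc1Cl>>C[c:7]1[o:2][n:4][n:9][c:1]1-c1ccccc1Cl`. Here O2-C7 forms and N9-C1 forms, and the product is `C[c:7]1[o:2][n:4][n:9][c:1]1-c1ccccc1Cl`, with the two groups exchanged. Around the ring, path 2 reads C1, O2, N4, N9, C7, and path 1 reads C7, O2, N4, N9, C1.

Three questions are open. How far have the new bonds come at each transition state? How high is each barrier? And in what respects do the two transition states differ?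

At each transition state the reacting atoms form a ring of five atoms. By bond order is meant the Wiberg bond order in the IAO basis, at B3LYP-D3(BJ)/def2-SVP. Start with path 2. O2-C1 stands at 20% of its change in bond order at the transition state of path 2, and N9-C7 stands at 33% of its change in bond order. Then comes path 1. O2-C7 stands at 25% of its change in bond order at the transition state of path 1, and N9-C1 stands at 29% of its change in bond order.

Now the energies. The setting, unless another is named: electronic energy, ωB97M-V/def2-TZVP//B3LYP-D3(BJ)/def2-SVP, the gas phase, with a barrier measured from the separated molecules. How high are the two barriers? In the calculation, the barrier in electronic energy above the separated molecules at ωB97M-V/def2-TZVP//B3LYP-D3(BJ)/def2-SVP in the gas phase on path 2, 30.1 kcal/mol, and that on path 1, 29.9 kcal/mol, are about the same. Expressed as a gap, the barrier in electronic energy above the separated molecules at ωB97M-V/def2-TZVP//B3LYP-D3(BJ)/def2-SVP in the gas phase of path 1 and that of path 2 lie 0.2 kcal/mol apart, which counts as about the same. For the verdict, path 1 and path 2 lie too close to name a winner.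

The two products are different rings, and each path has its own reaction energy. How do these two compare? The reaction energy in electronic energy between the separate, relaxed molecules of the two sides at ωB97M-V/def2-TZVP//B3LYP-D3(BJ)/def2-SVP in the gas phase on path 1, -45.3 kcal/mol, is lower than that on path 2, -43.5 kcal/mol.

Next, the transition states side by side. How far have the forming bonds come overall? The mean share of their change in bond order that the two forming bonds have made at the transition state of path 2, 26%, and that at the transition state of path 1, 27%, are about the same. Do the two new bonds of a path keep pace with one another? On this question, the synchronicity at the transition state of path 2, 0.77, is smaller than that at the transition state of path 1, 0.93. Bond by bond, at the transition state of path 1, N9-C1 and O2-C7 are about equally far along. And where on the path do the saddle points stand? The transition state is early in both paths.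

Last comes the pair of barriers at the level of the geometries: the barrier in electronic energy above the separated molecules at B3LYP-D3(BJ)/def2-SVP in the gas phase on path 1, 25.6 kcal/mol, is higher than that on path 2, 24.5 kcal/mol.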